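The structures come first: `C[C:3](=[O:4])[C@H:7](C#N)[CH3:1]>>C/[C:3]([O:4][CH3:1])=[CH:7]\C#N`.

The forecaster thought of one concerted shift of a methyl group from carbon to oxygen. In the reactant, C1 is the methyl carbon bonded to C7. C7 also bears the cyano group and is bonded to the carbonyl carbon C3, which carries O4 and a second methyl group. In the product, C1 is bonded to O4. C1-O4 forms, C1-C7 breaks, C7-C3 rises to a double bond and C3-O4 drops to a single bond. The ring of the transition state holds C1, C7, C3 and O4.

How high should the climb be? The forecaster argued that the migrating carbon had to keep bonding to both ends of a three-atom fragment whose end lobes had opposite phase. The forecaster reasoned that the methyl group could not easily invert within the cyclic transition state. It judged such a shift electronically disfavoured. It expected a barrier beyond that of the uncatalyzed keto-enol hydrogen shift because a carbon would migrate on longer and poorly directed partial bonds. The forecaster assumed that the cyano group on C7 would delocalize negative charge at the transition state and shave the barrier somewhat.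

What should the transition state look like? The forecaster reasoned that the geometry should stay nearly symmetric. It expected the two partial bonds to be alike in length and the transition state to be central. The forecaster thought the forming carbon-oxygen bond should be a little shorter than the breaking carbon-carbon bond because oxygen would bring the smaller covalent radius.

How high is the barrier in the calculation? Barriers are counted from the minimum at the reactant end of the path; unless something else is named they are given in electronic energy, in the gas phase, at M06-2X/def2-TZVP//B3LYP-D3(BJ)/def2-SVP. Reactant and product are separated by a 12.2 kcal/mol reaction energy in electronic energy between the minima at the two ends of the path at M06-2X/def2-TZVP//B3LYP-D3(BJ)/def2-SVP in the gas phase. The climb itself comes out as a 92.5 kcal/mol barrier in electronic energy above the minimum at the reactant end of the path at M06-2X/def2-TZVP//B3LYP-D3(BJ)/def2-SVP in the gas phase. The blind forecast of 68.0 kcal/mol for the barrier in electronic energy above the minimum at the reactant end of the path at M06-2X/def2-TZVP//B3LYP-D3(BJ)/def2-SVP in the gas phase lies 24.5 kcal/mol under the calculated value.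

How long are the partial bonds? On the carbon side the path starts with a C1-C7 distance of 1.53 Å at the reactant end of the path, and the saddle point has a C1-C7 distance of 2.47 Å at the transition state. The forecast of 2.10 Å for C1-C7 is 0.37 Å shorter than the calculated value. On the oxygen side the path ends with a C1-O4 distance of 1.42 Å at the product end of the path, and the saddle point has a C1-O4 distance of 2.13 Å at the transition state. The forecast of 2.00 Å for C1-O4 is 0.13 Å shorter than the calculated value and counts as a hit. The two partial bonds are less alike in length than the forecaster expected.

What kind of motion crosses the saddle point? The path runs in one stage. The optimised structure has a single imaginary frequency of 665i cm-1. C1-O4 makes up 74% of the stretching of the two forming and breaking bonds in the imaginary mode, and C1-C7 makes up 26% of the stretching of the two forming and breaking bonds in the imaginary mode.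

How far have the bonds come at the saddle point? By bond order is meant the Wiberg bond order in the IAO basis, by charge the IAO charge, at B3LYP-D3(BJ)/def2-SVP. The two bonds at the methyl carbon show a bond order of 0.39 for C1-O4 at the transition state and a bond order of 0.35 for C1-C7. Within the framework stand a bond order of 1.22 for C7-C3 and a bond order of 1.57 for C3-O4. C1 carries -0.37 e on C1 at the reactant end of the path and -0.23 e on C1 at the transition state. C1-O4 has covered 40% of the way to its product bond order, and C1-C7 has covered 64% of the way to its product bond order. At the transition state, C1-O4 is less advanced than C1-C7. The two forming and breaking bonds have made 52% of their change in bond order on average at the transition state, and the pair shows a synchronicity of 0.77 at the transition state. The blind forecast that the transition state would be central holds: the saddle point is central.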